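In the reaction `CC[C:8](=[O:3])/[CH:5]=[CH:7]\[O:4][Si:1](C)(C)C>>CC/[C:8]([O:3][Si:1](C)(C)C)=[CH:5]/[CH:7]=[O:4]`, the bond to be made is O3-Si1 and the bond to be broken is O4-Si1. As drawn, from left to right, this step is a 1,5-shift of a silyl group between the two oxygens of a silyl enol ether of a 1,3-dicarbonyl compound. The reactant `CC[C:8](=[O:3])/[CH:5]=[CH:7]\[O:4][Si:1](C)(C)C` is an open chain that carries the silyl group on O4. Si1 bears three methyl groups besides O4, and these stay on silicon throughout the step. O4 is attached to C7, an alkene carbon that also bears one hydrogen. C7 is doubly bonded to C5, which bears one hydrogen and is attached to C8. As drawn, C8 and O4 stand cis to each other across this double bond. C8 is the carbonyl carbon of a ketone: it is doubly bonded to O3 and carries an ethyl group, which takes no part in the bond changes. The two oxygens are linked through the three carbons C8, C5 and C7, and each of the four bonds along that link changes in the same step. C8-C5 rises to a double bond, and C7-O4 rises to a double bond. O3-C8 drops to a single bond, and C5-C7 drops to a single bond. The product `CC/[C:8](=[CH:5]/[CH:7]=[O:4])[O:3][Si:1](C)(C)C` has an aldehyde at C7, where O4 is now a carbonyl oxygen free of silicon. C8 now bears the trimethylsilyl ether oxygen O3 beside its ethyl group, and in the new double bond to C5, O3 and C7 are drawn cis. The geometries come from B3LYP-D3(BJ)/def2-SVP; the barriers, electronic energies in the gas phase, count from the reactant at its lowest located minimum. This step's barrier is 10.2 kcal/mol at B3LYP-D3(BJ)/def2-SVP and 10.2 kcal/mol at ωB97M-V/def2-TZVP: it moves by 0.0 kcal/mol. Its class, 49 steps computed alike, has a median of +0.1 kcal/mol for that change, with eight of ten from -0.5 kcal/mol to +0.5 kcal/mol: this step lies inside that span. The class's median move, +0.1 kcal/mol, is small: what counts on a next step of this class computed alike is the allowance: the barrier at B3LYP-D3(BJ)/def2-SVP with the median added came within 0.6 kcal/mol of the barrier at ωB97M-V/def2-TZVP in eight of ten or more of these steps. Held against this step: the sum, 10.3 kcal/mol, lies 0.1 kcal/mol from the barrier at ωB97M-V/def2-TZVP, 10.2 kcal/mol: inside the allowance.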